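`C[C@:5]1(c2cc(F)cc(F)c2)[CH:4]=[CH:9][O:7]1`

The bonds to keep an eye on are O7-C5, O7-C9, C4-C5 and C9-C4, and the reaction that involves them is `C[C@:5]1(c2cc(F)cc(F)c2)[CH:4]=[CH:9][O:7]1>>C/[C:5](c1cc(F)cc(F)c1)=[CH:4]/[CH:9]=[O:7]`. I read the left side as I read any starting material. It holds a four-membered ring made of one oxygen and three carbons, and a second ring, a benzene ring, hangs off it. Going round the small ring, the atoms run C5, C4, C9, O7 and back to C5, with a double bond between C4 and C9. O7 carries nothing else: it joins the saturated carbon C5 to the alkene carbon C9, which makes the reactant a cyclic enol ether. C4 and C9 each carry one hydrogen. C5 carries no hydrogen. Its four neighbours are O7, C4, a methyl group and an aryl group, and the drawing gives it a defined configuration. The aryl group is a phenyl ring with a fluorine on each of its two meta positions, and it is joined to C5 directly. The right side, `C/[C:5](=[CH:4]/[CH:9]=[O:7])c1cc(F)cc(F)c1`, keeps the aryl ring and has lost the small ring, leaving an open-chain unsaturated aldehyde. C9 is the aldehyde carbon, with O7 as its carbonyl oxygen and its one hydrogen still in place. C4 stands next to it as an alkene carbon, and C5 is the other alkene carbon, still bearing the methyl and aryl groups. As drawn, the methyl group is trans to C9 across the new double bond, which puts the aryl group cis to C9, and the stereocentre at C5 is gone. The step drawn here, read from left to right, is a four-electron ring opening of a 2H-oxete.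

Now the changes, one bond at a time. O7-C5 breaks, and that is the one connection between two atoms that disappears. C4-C5 rises to a double bond. C9-C4 drops to a single bond. O7-C9 rises to a double bond. Those three pairs of atoms stay joined on both sides of the arrow, and their bonds change in order alone. No hydrogen moves, and the methyl and aryl groups remain on C5. The question for this step is where its saddle point lies on the path from the four-membered ring to the open aldehyde.

At B3LYP-D3(BJ)/def2-SVP in the gas phase: electronic energies, counted from the minimum at the reactant end of the path; a bond's progress is the share made of its change in Wiberg bond order between the path's two ends. 22.3 kcal/mol up to the saddle point, -25.5 kcal/mol from end to end of the path. At the saddle point O7-C5 measures 2.07 Å (bond order 0.41). The breaking bond has come 58% of its way at the saddle point; the 209 steps of its class computed alike show a median of 48%, eight of ten between 45% and 57%: this step lies at the upper edge of that span, within a point of its end. Cut in two at their median reaction energy, -27.6 kcal/mol, these steps part so: the more downhill half has its saddle points at a median of 48%, the other half at 50%: 2 points apart, the more downhill half the less far along, but step by step the tie is weak (a correlation of +0.23 between reaction energy and progress; under +0.50): in this class the two halves do not part clearly; this step is of the less downhill half. Three classes computed alike, in the order of their median reaction energies, each with that median and with the median of how far the bonds have come at its saddle points: an addition of a singlet carbene to an alkyne (a cyclopropene forms), 45 steps: -66.8 kcal/mol, 26%; this step's class, 209 steps: -27.6 kcal/mol, 48%; a [2+2] cycloreversion of a beta-lactam to an alkene and an isocyanate, 34 steps: +13.8 kcal/mol, 66%. Eight of ten or more of the steps of this step's class keep within 9 points of its median; allow for as much on a next step of the class.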